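Look at the two molecules and tell me what sits on the atoms that react. The alkyne `C1COC([C:1]#[CH:8])O1` has two carbons, C1 and C8, joined by a triple bond. C8 carries a hydrogen and nothing else. C1 carries a ring as its substituent. That substituent is saturated, with five atoms in its ring, two of them oxygen. It hangs on the alkyne through the carbon lying between those two oxygens, so you find an oxygen two bonds away from the triple bond on either side.

Now the partner, `[N-:6]=[N+:3]=[O:9]`, a chain of three atoms. N3 stands in the middle with a formal plus charge, and it has N6 on one side and O9 on the other. N6 carries the formal minus charge, and O9 carries no formal charge. Each of these two end atoms is bonded to N3 alone.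

Put the two molecules together and you have the step as drawn: `[N-:6]=[N+:3]=[O:9].C1COC([C:1]#[CH:8])O1>>C1COC([c:1]2[n:6][n:3][o:9][cH:8]2)O1`. The step drawn here, read from left to right, is a 1,3-dipolar cycloaddition of nitrous oxide to an alkyne. Two bonds form, O9-C8 and N6-C1. So the oxygen end goes to the carbon with the hydrogen, and the nitrogen end goes to the carbon with the substituent. The new ring has five atoms. Its members are C1, N6, N3, O9 and C8, and you will find O9-N3, N3-N6 and C8-C1 among its links. The substituent stays on C1, and the hydrogen stays on C8.

You need two conventions now. Bond orders are Wiberg bond orders in the IAO basis and charges are IAO charges. What follows is electronic energy at B3LYP-D3(BJ)/def2-SVP in the gas phase, with each barrier counted from the complex of the two partners, wherever nothing else is named.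

Follow the atoms along the path. What are the distances O9-C8 and N6-C1 on the way up? Once 27% of the stretch of the path in which the bonds change lies behind, the electronic energy at B3LYP-D3(BJ)/def2-SVP in the gas phase has come to 25.5 kcal/mol above the complex of the two partners; O9-C8 measures 2.20 Å (bond order 0.22), N6-C1 measures 2.10 Å (0.28). Where does the transition state lie? 33% of the stretch of the path in which the bonds change lies before the transition state. There, C1, N6, N3, O9 and C8 form a ring of five atoms. How high does it stand? The calculation finds a barrier of 26.1 kcal/mol above the complex of the two partners, in electronic energy at B3LYP-D3(BJ)/def2-SVP in the gas phase. For the same transition state it also gives a barrier of 30.2 kcal/mol above the complex of the two partners, in electronic energy at ωB97M-V/def2-TZVP//B3LYP-D3(BJ)/def2-SVP in the gas phase. Is that transition state early or late? Early or late is judged here by the bond orders: on average the two forming bonds have come 27% of their way at the transition state (early under 40%, late over 60%), which makes it early; the place on the way, in per cent of the stretch, is a second measure. The path has a single stage.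

And at the close of that stretch, where do O9-C8 and N6-C1 stand? Once 100% of the stretch of the path in which the bonds change lies behind, the electronic energy at B3LYP-D3(BJ)/def2-SVP in the gas phase has come to 34.3 kcal/mol below the complex of the two partners; O9-C8 measures 1.39 Å (bond order 1.13), N6-C1 measures 1.41 Å (1.19). At 100% of that stretch the path is not yet at its end: the energy there lies 9.1 kcal/mol above the minimum at the product end of the path. The computed step comes to a reaction energy that comes to -43.4 kcal/mol between the minima at the two ends of the path, in electronic energy at B3LYP-D3(BJ)/def2-SVP in the gas phase.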